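`COC(=O)[C:9]1=[CH:10][CH:6]=[CH:7][CH2:8][S:5](=O)(=O)[CH2:1]1>>COC(=O)[C:9](/[CH:10]=[CH:6]\[CH:7]=[CH2:8])=[CH2:1].O=[S:5]=O`

`CO[C:9]1=[CH:10][CH:6]=[CH:7][CH2:8][S:5](=O)(=O)[CH2:1]1>>CO[C:9](/[CH:10]=[CH:6]\[CH:7]=[CH2:8])=[CH2:1].O=[S:5]=O`

The two reactions shown share their class: either one, taken from left to right as drawn, is a cheletropic loss of sulfur dioxide from a 2,7-dihydrothiepine 1,1-dioxide to a hexa-1,3,5-triene whose middle double bond is cis along the chain.

Both the methoxycarbonyl member and the methoxy member have a single molecule on the left-hand side: a seven-membered ring of six carbon atoms and S5. There, S5 carries two oxygen atoms and is bonded to the methylene carbons C1 and C8, and the ring has double bonds between C9 and C10 and between C6 and C7. The right-hand side of each reaction holds two molecules: sulfur dioxide, with S5 at its centre, and an open chain of six carbon atoms in the sequence C1, C9, C10, C6, C7, C8, with methylene ends at C1 and C8. In both reactions, C8-S5 and C1-S5 break, and the ring is open. C8-C7, C6-C10 and C9-C1 each rises to a double bond, and C7-C6 and C10-C9 each drops to a single bond. The one changed group is the substituent on C9: methoxycarbonyl, attached through its carbonyl carbon, in the methoxycarbonyl member, and methoxy, attached through its oxygen, in the methoxy member. On each side it stands on C9, an atom with two bonds that change, and next to C1, which loses its bond to S5.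

Gas phase and electronic energy are common to the four reaction energies; the same structures, those optimised at B3LYP-D3(BJ)/def2-SVP, are used at both levels; lower means more negative or less positive, and a lower member is named only where the two differ by more than 1.0 kcal/mol; one definition serves both members: right-hand side less left-hand side, taken between the separate, relaxed molecules of the two sides.

The methoxycarbonyl member's reaction energy at M06-2X/def2-TZVP amounts to 24.8 kcal/mol, the methoxy member's to 21.4 kcal/mol, so that the methoxy member lies 3.4 kcal/mol lower.

At ωB97M-V/def2-TZVP the methoxycarbonyl member shows a reaction energy of 24.7 kcal/mol, the methoxy member one of 21.4 kcal/mol; the two differ by 3.3 kcal/mol, with the methoxy member the lower.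

The difference, the methoxy member's reaction energy less the methoxycarbonyl member's, is itself a reaction energy: that of a formal exchange, the methoxy member's reaction run forwards and the methoxycarbonyl member's run backwards.

On going from M06-2X/def2-TZVP to ωB97M-V/def2-TZVP the reaction energy of the methoxycarbonyl member shifts by -0.1 kcal/mol, the one of the methoxy member by 0.0 kcal/mol; the difference was -3.4 kcal/mol and becomes -3.3 kcal/mol: a change of 0.1 kcal/mol.

In this class, where 128 pairs of 92 reactions are counted, this change of level shifts a reaction energy by 0.1 kcal/mol and the difference within a pair by 0.2 kcal/mol, median sizes; in eight pairs out of ten the difference changes by at most 0.4 kcal/mol; 71 pairs can be ranked at M06-2X/def2-TZVP, and at ωB97M-V/def2-TZVP the ranking is unchanged in 67, reversed in none and lost, as too close, in 4; this pair was itself counted.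

Given a further pair from this class, take the difference as it stands at M06-2X/def2-TZVP and use that value at ωB97M-V/def2-TZVP: eight pairs out of ten stay within 0.4 kcal/mol; of the 71 ranked pairs the ranking survives in 67; here the difference is no steadier than a single reaction energy, whose median shift is 0.1 kcal/mol against 0.2 kcal/mol; agreement between the two settings is counted; the accuracy of either level is a separate matter.

The rule, applied to this pair, misses by 0.1 kcal/mol, within the 0.4 kcal/mol allowed; the ranking is the same both times: the methoxy member lies lower at M06-2X/def2-TZVP and at ωB97M-V/def2-TZVP.

How often such an estimate holds was counted on some computed cases of the class; for further cases it may hold less often.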